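`C=[C:2]([CH:7]=O)/[C:1](N)=[CH:5]\N>>C=[C:2]=[C:1](N)[CH:5](N)[CH:7]=O` On the reactant side the drawing shows a branched diene that carries a formyl group on the inner carbon of its methylene-terminated double bond, and an amino group on each carbon of the other double bond. On the product side an allene stands next to a saturated carbon that bears an amino group and the formyl group. The formyl group thus changes its place: C7-C5 forms and C2-C7 breaks, within a ring of four reacting atoms.

The Wiberg bond orders (IAO basis, at B3LYP-D3(BJ)/def2-SVP) of the bonds that change, each at the reactant end of the path, at the transition state and at the product end: C7-C5 0.01, 0.54, 0.94; C2-C7 1.04, 0.53, 0.02; C1-C2 1.06, 1.16, 1.76; C1-C5 1.64, 1.13, 0.95. For the migrating formyl carbon C7, which is attached to C2 at the start and to C5 at the end, at the transition state the bonds that form or break have gone through about the same share of their change in bond order: 51% to 57%. The synchronicity at the transition state is 0.94: it is counted only over the bonds that form or break (C7-C5 and C2-C7), not over those that only change their order, and 1 would mean that all of them have gone through the same share of their change in bond order.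

In e, and once more in the order reactant end of the path, transition state, product end, the labelled atoms bear these IAO charges, at B3LYP-D3(BJ)/def2-SVP: C7 0.25, 0.20, 0.25; C2 -0.04, -0.12, -0.09; C1 0.04, 0.19, 0.09; C5 -0.09, -0.08, -0.04. C1 is the amino-bearing carbon that lies between the origin and the terminus of the formyl migration, joined to C2 on one side and to C5 on the other; among the labelled atoms C1 has become more positive by 0.15 e on the way to the transition state, more than any other. Taken together, the labelled atoms bear more charge, whatever its sign, at the transition state than at either end of the path. The two changing bonds at C1 are drawn single and double in the reactant and double and single in the product, where C1 is an end of the allene unit. Reactant end of the path, transition state, product end: in that order, the sum of the Wiberg orders of the changing bonds that end at one atom: C1 (C1-C2 and C1-C5): 2.70, 2.29, 2.71, the transition state's the lowest of the three.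

For the transfer of the formyl group from C2 to C5 the calculation gives a 59.9 kcal/mol barrier in electronic energy above the minimum at the reactant end of the path at ωB97M-V/def2-TZVP//B3LYP-D3(BJ)/def2-SVP in the gas phase.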